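Which bonds are made and which are broken in `C[Se:4]C.Clc1ccc([C:6](=[O:7])[O:2][OH:9])cc1>>C[Se:4](C)=[O:9].Clc1ccc([C:6]([OH:7])=[O:2])cc1`? The step drawn here, read from left to right, is an oxidation of a selenide to the selenoxide by a peracid.

Two bonds have to be made, Se4-O9 and H9-O7, and two have to be broken, O9-H9 and O9-O2. On the left stand dimethyl selenide, with its selenium as Se4, and para-chloroperbenzoic acid, whose peroxy acid group runs from the carbonyl carbon C6 through O2 to O9, the oxygen that carries H9. On the right stand dimethyl selenoxide and para-chlorobenzoic acid. Se4 carries no oxygen on the left. O9 is the oxygen of the selenoxide: Se4-O9, drawn as a double bond, is the one bond it has on the right. H9 stands on O9 on the left and on O7 on the right, where O7 is the hydroxyl oxygen of the acid. The two oxygens at C6 exchange their roles as drawn. O7 is the carbonyl oxygen of the peracid, and C6-O7 drops to a single bond. O2 is a peroxide oxygen of the peracid, and O2-C6 rises to a double bond; O2 is the carbonyl oxygen of the acid on the right. No atom on either side carries a formal charge as drawn.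

Throughout this class two molecules become two others; the level is B3LYP-D3(BJ)/def2-SVP in the gas phase, for geometries and harmonic frequencies too; a reaction energy here is the product side's energy less the reactant side's, taken between the separate, relaxed molecules of the two sides. In electronic energy the reaction energy is -24.4 kcal/mol, with zero-point energy -24.7 kcal/mol: this step's correction comes to -0.3 kcal/mol. Zero-point energy is what vibrations hold even at absolute zero: the correction is the product side's zero-point energy less the reactant side's. Whatever the class, over 2,071 computed steps in which two molecules become two others, the largest with 23 non-hydrogen atoms, the median of the corrections is +1.2 kcal/mol and four in five fall between -0.2 kcal/mol and +1.8 kcal/mol; a step of an unknown class can go by this: add 1.2 kcal/mol to its electronic reaction energy, give or take 1.4 kcal/mol. A step run backwards has the opposite correction, though, so that estimate holds only for steps like those counted. Among 36 counted steps of this class the median correction is -0.3 kcal/mol; -0.5 kcal/mol to -0.1 kcal/mol holds four in five; this step lies inside that range. The class's rule gives a further step's reaction energy with zero-point energy as its electronic reaction energy less 0.3 kcal/mol, give or take 0.2 kcal/mol (how far that range reaches from its median); it is the correction's spread that the margin measures: how accurate the reaction energy is at this level is another matter. For this step the coarser estimate is -23.2 kcal/mol, the computed value -24.7 kcal/mol: 1.5 kcal/mol away, outside the coarser rule's margin of 1.4 kcal/mol. With the class's median, -24.4 kcal/mol less 0.3 kcal/mol, the estimate for this step, -24.7 kcal/mol, meets the computed value to the tenth; on this step the class's rule is the closer of the two.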